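Look first at the two molecules as drawn. In the diene `C[C:7]([CH:8]=[CH2:9])=[CH2:2]` the methyl group sits on C7, right next to the methylene end C2. The other methylene end, C9, hangs on C8, and C8 carries just a hydrogen. In the alkene `O=C/[CH:1]=[CH:4]/C(F)(F)F` the two reacting carbons carry different groups: C1 bears the formyl group and C4 bears the trifluoromethyl group. Neither molecule is symmetric, and you can see the fork from that alone.

How can the ends pair up? In two ways. In the para pairing the new bonds are C9-C1 and C2-C4, as in `C[C:7]([CH:8]=[CH2:9])=[CH2:2].O=C/[CH:1]=[CH:4]/C(F)(F)F>>C[C:7]1=[CH:8][CH2:9][C@H:1](C=O)[C@@H:4](C(F)(F)F)[CH2:2]1`. In the meta pairing the new bonds are C9-C4 and C2-C1, as in `C[C:7]([CH:8]=[CH2:9])=[CH2:2].O=C/[CH:1]=[CH:4]/C(F)(F)F>>C[C:7]1=[CH:8][CH2:9][C@@H:4](C(F)(F)F)[C@H:1](C=O)[CH2:2]1`. Either way two bonds form, C8-C7 rises to a double bond, and C9-C8, C7-C2 and C1-C4 each drop to a single bond. At the transition state the reacting atoms form a ring of six atoms, with the diene s-cis. Each pairing also comes in an exo and an endo form, which gives you four paths from the same two molecules. You can read all of this without a computer.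

By bond order is meant the Wiberg bond order in the IAO basis, by charge the IAO charge, at B3LYP-D3(BJ)/def2-SVP. What stays open? Which new bond has come further on each path? How high is each barrier? Does the pairing make the difference, or the exo and endo name? The level is ωB97M-V/def2-TZVP//B3LYP-D3(BJ)/def2-SVP in the gas phase and the energies are given in electronic energy, unless something else is named; a barrier is counted from the separated molecules.

Take the para pairing with the exo name. C9-C1 at the transition state of the exo para path, 2.55 Å, is longer than C2-C4, 2.10 Å. This path has a barrier on the exo para path of 13.5 kcal/mol in electronic energy above the separated molecules at ωB97M-V/def2-TZVP//B3LYP-D3(BJ)/def2-SVP in the gas phase.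

Now keep the pairing and switch the name. C9-C1 at the transition state of the endo para path, 2.55 Å, is longer than C2-C4, 2.12 Å. Here the calculation finds a barrier on the endo para path of 13.0 kcal/mol in electronic energy above the separated molecules at ωB97M-V/def2-TZVP//B3LYP-D3(BJ)/def2-SVP in the gas phase.

Next comes the meta pairing, with the endo name. C9-C4 at the transition state of the endo meta path, 2.12 Å, is shorter than C2-C1, 2.48 Å. This path shows a barrier on the endo meta path of 13.0 kcal/mol in electronic energy above the separated molecules at ωB97M-V/def2-TZVP//B3LYP-D3(BJ)/def2-SVP in the gas phase.

Then its exo partner. C9-C4 at the transition state of the exo meta path, 2.10 Å, is shorter than C2-C1, 2.49 Å. Its saddle point comes to a barrier on the exo meta path of 14.2 kcal/mol in electronic energy above the separated molecules at ωB97M-V/def2-TZVP//B3LYP-D3(BJ)/def2-SVP in the gas phase.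

Where does that leave the two endo paths? The barrier in electronic energy above the separated molecules at ωB97M-V/def2-TZVP//B3LYP-D3(BJ)/def2-SVP in the gas phase of the endo para path and that of the endo meta path lie 0.0 kcal/mol apart, which counts as about the same. The endo meta path and the endo para path lie too close to name a winner.

And the whole series? It spans a range of 1.2 kcal/mol between the lowest and the highest value of the barrier in electronic energy above the separated molecules at ωB97M-V/def2-TZVP//B3LYP-D3(BJ)/def2-SVP in the gas phase in the series. Within the meta pairing, going from the exo meta path to the endo meta path lowers the barrier in electronic energy above the separated molecules at ωB97M-V/def2-TZVP//B3LYP-D3(BJ)/def2-SVP in the gas phase by 1.2 kcal/mol, from 14.2 kcal/mol to 13.0 kcal/mol. Between the two exo paths, the barrier in electronic energy above the separated molecules at ωB97M-V/def2-TZVP//B3LYP-D3(BJ)/def2-SVP in the gas phase on the exo para path, 13.5 kcal/mol, and that on the exo meta path, 14.2 kcal/mol, are about the same. Across both the pairing and the name, the barrier in electronic energy above the separated molecules at ωB97M-V/def2-TZVP//B3LYP-D3(BJ)/def2-SVP in the gas phase of the endo meta path and that of the exo para path lie 0.5 kcal/mol apart, which counts as about the same.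

Now turn to the transition states themselves. Which new bond has come further? In the para pairing, at the transition state of the exo para path, C9-C1 is less advanced than C2-C4, and at the transition state of the endo para path, C9-C1 is less advanced than C2-C4. In the meta pairing, at the transition state of the endo meta path, C2-C1 is less advanced than C9-C4, and C9-C4 is further along than C2-C1 at the transition state of the exo meta path.

How far along the path do these structures stand? The transition state is early in all four paths.

What do the two alkene carbons carry at the saddle point? Take one path from each pairing. On the para side, the optimised structure has C1 with a charge of -0.21 e at the transition state of the exo para path and C4 with a charge of -0.15 e. On the meta side, you find C1 with a charge of -0.18 e at the transition state of the endo meta path and C4 with a charge of -0.17 e.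

Finally, the products, which you can compare across all four paths. In rising order of the reaction energy in electronic energy between the separate, relaxed molecules of the two sides at ωB97M-V/def2-TZVP//B3LYP-D3(BJ)/def2-SVP in the gas phase: the endo para path, -50.6 kcal/mol, and the endo meta path, -50.4 kcal/mol, and the exo meta path, -50.4 kcal/mol, about the same; the exo para path, -49.1 kcal/mol.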